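Start with what the drawing itself settles. In `[CH2:1]=[C:9]([CH:5]=[O:7])CC`, C9 carries an ethyl group and stands between the methylene end C1 and the aldehyde carbon C5, and C5 is double-bonded to O7. In `[CH:4]1=[CH:8]CC1`, the double bond C8-C4 lies in a four-membered ring, and each of its two carbons has a ring methylene group as a neighbour. The ethyl group therefore sits next to the reacting atoms of one partner, while the ring methylene groups sit next to the reacting atoms of the other.

What has to change? The labelled reaction is `CC[C:9](=[CH2:1])[CH:5]=[O:7].C1C[CH:4]=[CH:8]1>>CC[C:9]1=[CH:5][O:7][C@H:4]2CC[C@H:8]2[CH2:1]1`. C1-C8 forms and O7-C4 forms, two new bonds that close a ring of six atoms: O7, C5, C9, C1, C8 and C4. C9-C5 rises to a double bond. C1-C9 drops to a single bond, C5-O7 drops to a single bond and C8-C4 drops to a single bond.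

Where, then, is the fork? The list of bonds does not contain it: both paths make the same two bonds and go by different names, exo and endo. The exo path is drawn ending in `CC[C:9]1=[CH:5][O:7][C@H:4]2CC[C@H:8]2[CH2:1]1` and the endo path in `CC[C:9]1=[CH:5][O:7][C@@H:4]2CC[C@@H:8]2[CH2:1]1`, but these two drawings are mirror images and each path gives both, so the fork lies only in how the two partners approach each other.

What could tell the two paths apart before any energy is known? The forecaster pictured the ring methylene groups close to C9 and its ethyl group in the endo arrangement, and it pictured them turned away in the exo arrangement. The forecaster reasoned that the four-membered ring would offer no further double bond for extra overlap with the diene. It reasoned that contact between the ring methylene groups and the diene framework would be the factor left. The forecaster expected that the exo path would have the lower barrier.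

Energies are given in electronic energy at ωB97M-V/def2-TZVP//B3LYP-D3(BJ)/def2-SVP in the gas phase, unless something else is named, and a barrier is counted from the separated molecules. On the two barriers, the blind forecast that the exo path would have the lower barrier does not hold: the barrier in electronic energy above the separated molecules at ωB97M-V/def2-TZVP//B3LYP-D3(BJ)/def2-SVP in the gas phase on the exo path, 23.9 kcal/mol, and that on the endo path, 23.2 kcal/mol, are about the same.

How wide is the gap between them? The barrier in electronic energy above the separated molecules at ωB97M-V/def2-TZVP//B3LYP-D3(BJ)/def2-SVP in the gas phase of the endo path and that of the exo path lie 0.7 kcal/mol apart, which counts as about the same. Can either path be named from these figures? The endo path and the exo path lie too close to name a winner.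

Two energies still leave the structures at the top unexamined. How far have the bonds travelled there? For that question, bond orders are Wiberg bond orders in the IAO basis, at B3LYP-D3(BJ)/def2-SVP. The transition state is early in both paths.

Which of the two forming bonds has gone further on each path? At the exo transition state, O7-C4 is less advanced than C1-C8, and C1-C8 is further along than O7-C4 at the endo transition state. Does the progress of the bonds separate the two saddle points in any measure? The two paths are about the same in the mean share of their change in bond order that the two forming bonds have made, the share of its change in bond order that C1-C8 has made, the share of its change in bond order that O7-C4 has made and the synchronicity, all at the transition state.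

What about the far side of the barrier, where the two products lie? The reaction energy in electronic energy between the separate, relaxed molecules of the two sides at ωB97M-V/def2-TZVP//B3LYP-D3(BJ)/def2-SVP in the gas phase on the exo path, -33.7 kcal/mol, and that on the endo path, -33.2 kcal/mol, are about the same. As the two products are enantiomers, the small gap can only come from the conformers computed.

One question remains: what do the two barriers come to with the method that produced the geometries? The barrier in electronic energy above the separated molecules at B3LYP-D3(BJ)/def2-SVP in the gas phase on the exo path, 17.0 kcal/mol, and that on the endo path, 16.7 kcal/mol, are about the same.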